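Notes to self, starting from the drawing: `C[C:8]([CH3:7])=[C:9](C)[CH-:2][N+:3]#[C:1]c1ccncc1>>C[C:8](=[CH2:7])/[C:9](C)=[CH:2]\[N:3]=[CH:1]\c1ccncc1`. C1, the carbon that receives the hydrogen, carries a pyridine ring joined through the ring position opposite the ring nitrogen, and it has no hydrogen of its own in the reactant. Its other neighbour is N3, which bears the formal plus charge. N3 is joined to C2, which bears the formal minus charge and one hydrogen. C2 is attached to C9, and C9 carries a methyl group and is double-bonded to C8. C8 carries two methyl groups, and C7 is one of them, with H7 among its hydrogens. The chain from C7 to C1 runs through C8, C9, C2 and N3.

As drawn, from left to right, this step is a [1,6] shift of hydrogen from a methyl group, cis to the dipole on the far carbon of the vinyl group, to the nitrile carbon of a C-vinyl nitrile ylide, giving a 2-azatriene.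

Reading the two sides against each other, H7-C7 breaks and H7-C1 forms. C7-C8 rises to a double bond, C9-C2 rises to a double bond, C8-C9 drops to a single bond, and C1-N3 drops from a triple to a double bond. The product carries no formal charges.

So the open questions are these. How high is the saddle point for this hydrogen transfer? How much energy separates the two ends of the step? And how far do those numbers differ from one level to another?

The saddle point and the minima on both sides were optimised at B3LYP-D3(BJ)/def2-SVP, and every other level here is a single point on those structures. For the energies, unless something else is named, barriers are counted from the reactant at its lowest located minimum and given in electronic energy, in the gas phase, at B3LYP-D3(BJ)/def2-SVP. The geometry's own level gives an 11.7 kcal/mol barrier in electronic energy above the reactant at its lowest located minimum at B3LYP-D3(BJ)/def2-SVP in the gas phase.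

Now the single points, taken one basis set after another. The first of them gives a 13.8 kcal/mol barrier in electronic energy above the reactant at its lowest located minimum at M06-2X/6-31G(d)//B3LYP-D3(BJ)/def2-SVP in the gas phase. The second gives a 14.6 kcal/mol barrier in electronic energy above the reactant at its lowest located minimum at M06-2X/6-311+G(d,p)//B3LYP-D3(BJ)/def2-SVP in the gas phase. The third gives a 15.7 kcal/mol barrier in electronic energy above the reactant at its lowest located minimum at M06-2X/def2-TZVP//B3LYP-D3(BJ)/def2-SVP in the gas phase.

Then the other end of the step, the product, in the same sequence of levels. The calculation starts here with a reaction energy of -25.4 kcal/mol in electronic energy between the reactant and the product, each at its lowest located minimum at B3LYP-D3(BJ)/def2-SVP in the gas phase. The first single point has a reaction energy of -28.7 kcal/mol in electronic energy between the reactant and the product, each at its lowest located minimum at M06-2X/6-31G(d)//B3LYP-D3(BJ)/def2-SVP in the gas phase. The second has a reaction energy of -28.4 kcal/mol in electronic energy between the reactant and the product, each at its lowest located minimum at M06-2X/6-311+G(d,p)//B3LYP-D3(BJ)/def2-SVP in the gas phase. The third has a reaction energy of -27.6 kcal/mol in electronic energy between the reactant and the product, each at its lowest located minimum at M06-2X/def2-TZVP//B3LYP-D3(BJ)/def2-SVP in the gas phase.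

Last, the barrier shifts, in the same order once more. For the first single point, with B3LYP-D3(BJ)/def2-SVP as the reference, M06-2X/6-31G(d)//B3LYP-D3(BJ)/def2-SVP gives a barrier, counted from the reactant at its lowest located minimum, that is 2.1 kcal/mol higher, in electronic energy in the gas phase. For the second, with B3LYP-D3(BJ)/def2-SVP as the reference, M06-2X/6-311+G(d,p)//B3LYP-D3(BJ)/def2-SVP gives a barrier, counted from the reactant at its lowest located minimum, that is 2.9 kcal/mol higher, in electronic energy in the gas phase. And for the third, with B3LYP-D3(BJ)/def2-SVP as the reference, M06-2X/def2-TZVP//B3LYP-D3(BJ)/def2-SVP gives a barrier, counted from the reactant at its lowest located minimum, that is 4.0 kcal/mol higher, in electronic energy in the gas phase.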